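The forecaster could see the two drawn structures, the list of bonds that change, and the method that was to be applied. It could see no energy, no length and no geometry of the saddle point. The reactant is `C[CH:4](C)[N+:2]([O-:9])(O)CN`, in which N2 bears a formal positive charge and carries four neighbours: the isopropyl carbon C4, a hydroxyl group, an aminomethyl group and the formally negative O9. The product is `CC(C)ON(O)CN`, drawn without formal charges.

What must happen can be read off these two drawings. C4-N2 breaks. C4-O9 forms. N2 and O9 are joined on both sides of the arrow, so the three reacting atoms form a ring of three atoms at the transition state, with C4 passing from one neighbour to the other.

How high would the barrier be? The forecaster reasoned that a shift of this sort should be costly, since the carbon would have to come partly loose from nitrogen while the new bond was still undeveloped. It expected the bridging carbon to take on the character of a cation. The forecaster thought that the two methyl groups on C4 should support such a carbon and would bring the cost down. It reasoned that the other groups on nitrogen would move the barrier in opposite directions.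

Where would the transition state lie, and what would it look like? The forecaster argued that the loss of the formal charges and the new bond to oxygen should release energy, which would pull the transition state toward the reactant side. It judged that the reorganisation needed would push the other way, and its guess was a central transition state. The forecaster pictured a bridge in which both bonds to C4 would be stretched, and it expected the two lengths to be roughly alike.

Now to the optimised geometry, starting with the bond that gives way. In the calculation C4-N2 starts from C4-N2 at 1.53 Å at the reactant end of the path, and the saddle point has C4-N2 at 1.94 Å at the transition state. The forecast of 1.98 Å for C4-N2 was 0.04 Å too long, which counts as a hit.

The other side of the bridge comes next. At the same saddle point the calculation finds C4-O9 at 2.00 Å, and the path ends with C4-O9 at 1.44 Å at the product end of the path. On this distance, the blind forecast of 2.05 Å for C4-O9 at the transition state was 0.05 Å too long, which counts as a hit.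

The motion across the saddle point is the next question. The optimised structure has a single imaginary frequency of 761i cm-1. Within that mode, of the stretching of the two forming and breaking bonds in the imaginary mode, C4-O9 makes up 57%. As for the course of the whole path, the path runs in one stage.

How far have the bonds come at that point? A convention is needed for this: bond orders are Wiberg bond orders in the IAO basis and charges are IAO charges, at B3LYP-D3(BJ)/def2-SVP. The bridge shows C4-N2 with a bond order of 0.38 at the transition state and C4-O9 with a bond order of 0.32, and beside them stands N2-O9 with a bond order of 1.09. Expressed as progress, C4-N2 has made 57% of its change in bond order, and C4-O9 has made 30% of its change in bond order. On average the two forming and breaking bonds stand at 44% of their change in bond order. The computed measure of how evenly the bonds change is a synchronicity of 0.69 at the transition state. Regarding the position along the path, the blind forecast that the transition state would be central holds: the transition state is central.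

The charges on the three ring atoms can be followed from the reactant to the saddle point. The nitrogen goes from N2 with a charge of 0.39 e at the reactant end of the path to N2 with a charge of 0.15 e at the transition state. The migrating carbon goes from C4 with a charge of 0.01 e at the reactant end of the path to C4 with a charge of 0.16 e at the transition state. For the oxygen the calculation has O9 with a charge of -0.59 e at the reactant end of the path and O9 with a charge of -0.60 e at the transition state.

The energies remain, and they need their convention: what follows is electronic energy at M06-2X/def2-TZVP on geometries from B3LYP-D3(BJ)/def2-SVP in the gas phase wherever nothing else is named, with each barrier counted from the minimum at the reactant end of the path. Between the two ends the calculation gives a -8.4 kcal/mol reaction energy in electronic energy between the minima at the two ends of the path at M06-2X/def2-TZVP//B3LYP-D3(BJ)/def2-SVP in the gas phase. The climb to the three-atom ring is a barrier in electronic energy above the minimum at the reactant end of the path at M06-2X/def2-TZVP//B3LYP-D3(BJ)/def2-SVP in the gas phase that comes to 61.9 kcal/mol. The blind forecast of 38.0 kcal/mol for the barrier in electronic energy above the minimum at the reactant end of the path at M06-2X/def2-TZVP//B3LYP-D3(BJ)/def2-SVP in the gas phase was 23.9 kcal/mol too low.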